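Student: Given `F[C:2]F.COC[C:4](C(=O)OC)=[CH2:7]>>COC[C@@:4]1(C(=O)OC)[C:2](F)(F)[CH2:7]1`, which bonds change at C2, C4 and C7, and what figure do I quote for the step?

Tutor: Two bonds have to be made, C2-C7 and C2-C4, and the C7-C4 double bond drops to a single bond; no bond breaks outright. The step drawn here, read from left to right, is an addition of a singlet carbene to an alkene (cyclopropanation). On the left stand two separate molecules. One is `F[C:2]F`, difluorocarbene, whose carbon C2 carries two fluorine atoms and, as drawn, has only those two bonds and no formal charge. The other is `[CH2:7]=[C:4](COC)C(=O)OC`, an alkene whose double bond joins C4 to C7. C7 is a methylene end with two hydrogens. C4 is the substituted end, bearing a methyl ester group and a methoxymethyl group. On the right stands one molecule, `COC[C@:4]1(C(=O)OC)[CH2:7][C:2]1(F)F`, a cyclopropane whose three ring atoms are C2, C4 and C7. Both new bonds end at C2, which has four bonds on this side, and each carbon of the former double bond receives one of them. Every atom of the two molecules on the left reappears in the single molecule on the right. Neither molecule on the left has a stereocentre as drawn. On the right, C4 is a stereocentre, and the structure is written with one definite configuration there.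

Geometries, harmonic frequencies and energies are all computed at B3LYP-D3(BJ)/def2-SVP in the gas phase; the class is one in which two molecules become one; for both reaction energies the reactant side's energy is taken off the product side's: a difference between the separate, relaxed molecules of the two sides. This step's reaction energy: -54.6 kcal/mol in electronic energy, -50.3 kcal/mol with zero-point energy; the correction is +4.3 kcal/mol. Joining two molecules into one turns part of their free motion into vibrations; each vibration holds zero-point energy even at absolute zero, and the product side carries more of that energy. Class aside, over 22,029 computed steps in which two molecules become one, none larger than 28 non-hydrogen atoms, the median correction is +4.5 kcal/mol, four in five from +3.4 kcal/mol to +5.6 kcal/mol; where no class is known, add 4.5 kcal/mol to the electronic reaction energy and keep a margin of 1.1 kcal/mol. That count is mostly of cycloadditions, though, and a whole class of any kind can lie outside its margin. In this class by itself 134 steps are counted: a median correction of +4.0 kcal/mol, with four in five from +3.6 kcal/mol to +4.3 kcal/mol; this step's own correction lies at the upper end of that range. On a further step of the class the estimate of the reaction energy with zero-point energy is its electronic reaction energy plus 4.0 kcal/mol, give or take 0.4 kcal/mol, as far as that range reaches from the median; neither margin says how accurate a reaction energy is at this level: each measures the spread of the correction. For this step the count of molecules alone leads to -50.1 kcal/mol, the calculation to -50.3 kcal/mol: a gap of 0.2 kcal/mol, inside the count's margin of 1.1 kcal/mol. With the class known, -54.6 kcal/mol plus 4.0 kcal/mol comes to -50.6 kcal/mol, which leaves 0.3 kcal/mol to the computed -50.3 kcal/mol, inside the class's margin of 0.4 kcal/mol; on this step the rule by the count of molecules is the closer of the two.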